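Two bonds have to break in `COC[C:4]1=[C:1](C)[N:2](c2ccccc2)[C:10](=[O:9])[C:5]1=[O:3]>>COC[C:4](/[C:1](C)=[N:2]/c1ccccc1)=[C:5]=[O:3].[C-:10]#[O+:9]`: N2-C10 and C10-C5. No pair of atoms that stands apart in the reactant ends up bonded. Both broken bonds end at C10, the ring carbon that carries O9, and the two cuts set C10 and O9 free as carbon monoxide, `[C-]#[O+]`.

What ring do these bonds belong to? The reactant `COC[C:4]1=[C:1](C)[N:2](c2ccccc2)[C:10](=[O:9])[C:5]1=[O:3]` is a five-membered ring of N2, C1, C4, C5 and C10. N2 bears the phenyl group, C1 the methyl group and C4 the methoxymethyl group. C5 and C10 are neighbouring carbonyl carbons, with O3 on C5 and O9 on C10. C4-C1 is the one carbon-carbon double bond of the ring.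

What becomes of the atoms left behind once C10 is gone? The ring opens into the chain `COC[C:4](=[C:5]=[O:3])/[C:1](C)=[N:2]/c1ccccc1`. N2 has three single bonds in the reactant, to C1, C10 and the phenyl ring. In the product it has a double bond to C1 and a single bond to the phenyl ring. N2-C1 rises to a double bond, and that unit is an imine. C4-C1 drops to a single bond. C5-C4 rises to a double bond. C5 is bonded to C4, C10 and O3 in the reactant and to C4 and O3 alone in the product, and C4, C5 and O3 now form a ketene. C5-O3 is drawn double on both sides.

And C10-O9? It is a double bond in the ring and a triple bond in carbon monoxide, drawn with a formal negative charge on C10 and a formal positive charge on O9. One molecule goes in, two come out, and both are neutral overall.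

How high is the barrier across all of this?

Energies are electronic, at B3LYP-D3(BJ)/def2-SVP; the barrier is counted from the minimum at the reactant end of the path; each number in a solvent rests on single points at the gas-phase geometries and is set against the gas phase; 0.5 kcal/mol or less counts as about the same. The calculation gives a barrier of 43.2 kcal/mol in the gas phase.

Acetonitrile raises the barrier by 4.9 kcal/mol in the conductor-like model and raises it by 6.1 kcal/mol in SMD. Toluene raises the barrier by 2.6 kcal/mol in the conductor-like model and raises it by 3.8 kcal/mol in SMD. Acetonitrile leaves the barrier 2.3 kcal/mol above where toluene leaves it, both in the conductor-like model.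

Which atoms of the reactant take part in the step?

By charge is meant the IAO charge. The labelled atoms are the ring atoms N2, C1, C4, C5 and C10 with the carbonyl oxygens O3 and O9, and at them N2-C10 and C10-C5 break, N2-C1 and C5-C4 rise to double bonds, C4-C1 drops to a single bond and C10-O9 becomes a triple bond. The labelled atoms bear 0.14 e less charge, whatever its sign, at the transition state than at the reactant end of the path. Take 100 steps computed alike whose labelled atoms bear over 0.10 e less charge, signs aside, at the transition state: acetonitrile in the conductor-like model lowers the barrier in 31 of them, leaves it about the same in 35 and raises it in 34; this step is among the 34 with the higher barrier; in SMD acetonitrile raises this step's barrier.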